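Notes to self on one step, labels on the reacting atoms: `c1c(C2CCN(CC2)C[C@@H:4]([O:2][C:3](=[O:7])C)[CH2:5]CC)[nH]c(-c2ccc(cc2)F)c1-c1ccncc1>>c1(C2CCN(CC2)C/[CH:4]=[CH:5]/CC)[nH]c(-c2ccc(F)cc2)c(-c2ccncc2)c1.[OH:7][C:3](=[O:2])C`

On seeing the structures, the forecaster pictured O7 reaching around to pull H5 from C5 while C4-O2 broke, all in one cyclic step. As drawn, the step is a loss of acetic acid from an acetate. Reading the drawing: C4 carries O2 and a methylene group bound to a ring nitrogen, and C5 carries H5 and an ethyl group. In the products C5 and C4 are joined by a double bond, C3-O7 has dropped to a single bond, O2-C3 has risen to a double bond, and the former H5 sits on O7 of acetic acid.

The forecaster reasoned that C4-O2 would stretch well ahead of the proton transfer. It expected C4 to carry some cationic character and the departing acetate to carry negative charge. It reasoned that a secondary C4 should support this charge better than a primary carbon would, and that this should lower the barrier and lengthen the breaking bond. The forecaster judged that the nitrogen of the aminomethyl group would mildly disfavour positive charge at C4. The forecaster assumed that the distant pyrrole, pyridine and fluorophenyl groups would do almost nothing. It argued that the cost should come from a strong carbon-oxygen bond being substantially broken before much compensation arrived. It also reasoned that lost rotational freedom in the cyclic structure would roughly balance the loosening of the breaking bond, so that the free energy barrier should stay close to the electronic one. For the transition state it expected a stretched C4-O2 and a proton past the centre, nearer O7 than C5.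

Now the calculation. Energies and geometries are those of OrbMol v2, a neural network potential. The potential imitates ωB97M-V/def2-TZVPD. A small network taught on similar steps at the potential's target DFT level corrected each electronic energy. The scale is gas-phase free energy (1 atm, 298 K, low modes treated after Grimme), from the minimum at the start of the path. The step comes with a reaction energy of 1.2 kcal/mol between the two end minima, the products lying together as one complex. The climb itself comes out as a 37.2 kcal/mol barrier. The blind forecast of 44.0 kcal/mol for the barrier lies 6.8 kcal/mol over the calculated value. The path started from one starting conformer.

Next, the geometry and the bonds. The bond orders are Wiberg's, by GFN2-xTB. Around C3, the saddle point carries a bond order of 1.43 for C3-O7 in the transition state and a bond order of 1.48 for O2-C3. Between the two alkene carbons stands a bond order of 1.39 for C5-C4.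

For the hydrogen on carbon, the optimised structures have a C5-H5 length of 1.09 Å at the reactant end and C5-H5 measuring 1.24 Å at the saddle point, with a bond order of 0.52 for C5-H5.

The breaking bond carries a bond order of 0.22 for C4-O2. Its distances are C4-O2 measuring 1.46 Å at the reactant end of the path and C4-O2 measuring 2.17 Å in the transition structure. The forecast of 2.12 Å for C4-O2 is 0.05 Å shorter than the calculated value.

The bond that forms carries a bond order of 0.27 for O7-H5. In the computed structures it appears as O7-H5 measuring 0.98 Å at the end of the path and O7-H5 measuring 1.44 Å at the saddle point. The guess of 1.28 Å for O7-H5 is 0.16 Å shorter than the calculated value. The guess of a proton past the centre did not hold: at the saddle point H5 is still nearer C5 than O7. Thermal terms come from the uncorrected potential.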